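Let us start with what sits on the reacting atoms, and write the step on the board as `CC(C)C[C@H:1]([CH:3]=[CH2:5])[O:8][C:6](C)=[NH:9]>>CC(C)C/[CH:1]=[CH:3]\[CH2:5][NH:9][C:6](C)=[O:8]`. C1 carries an isobutyl group and is bonded to O8. Next to it stands C3, doubly bonded to the terminal methylene carbon C5. O8 leads to C6, which bears a methyl group and a double bond to N9. Reading across, we see N9-C5 form and O8-C1 break. C6-O8 rises to a double bond and N9-C6 drops to a single bond, while C1-C3 rises to a double bond and C3-C5 drops to a single bond.

The step drawn here, read from left to right, is a [3,3]-sigmatropic rearrangement of an allylic imidate to an amide (the Overman type).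

The reacting atoms form a ring of six atoms, and the transition state is a chair.

The forecaster reasoned that exchanging the imidate for an amide with a stronger carbonyl would drive the step downhill. It expected the move of the alkene to an internal position to add to that, and it thought the cis geometry would give part of that back. The forecaster thought an uncatalysed rearrangement of this type should need heating. It reasoned that the cis alkene would require the isobutyl group on C1 to sit pseudoaxial in the chair, at some cost. The forecaster assumed that the imidate nitrogen and the methyl on C6 would help little.

How high is the barrier? We fix our terms first: here the level is ωB97M-V/def2-TZVP//B3LYP-D3(BJ)/def2-SVP in the gas phase, energies are told in electronic energy and a barrier is measured from the reactant at its lowest located minimum, save where something else is named. The calculation gives a barrier of 43.1 kcal/mol at ωB97M-V/def2-TZVP//B3LYP-D3(BJ)/def2-SVP in the gas phase, in electronic energy, above the reactant at its lowest located minimum. The blind forecast of 30.0 kcal/mol for the barrier in electronic energy above the reactant at its lowest located minimum at ωB97M-V/def2-TZVP//B3LYP-D3(BJ)/def2-SVP in the gas phase turned out 13.1 kcal/mol too low.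

Now we keep the level and change the kind of energy. With zero-point energy we have a barrier of 42.0 kcal/mol at ωB97M-V/def2-TZVP//B3LYP-D3(BJ)/def2-SVP in the gas phase, in electronic energy with zero-point energy, above the reactant at its lowest located minimum. The barrier, counted from the reactant at its lowest located minimum, falls by 1.1 kcal/mol when electronic energy with zero-point energy takes the place of electronic energy at B3LYP-D3(BJ)/def2-SVP in the gas phase. Enthalpy comes next, with a barrier of 41.6 kcal/mol at ωB97M-V/def2-TZVP//B3LYP-D3(BJ)/def2-SVP in the gas phase, in enthalpy, above the reactant at its lowest located minimum. The barrier, counted from the reactant at its lowest located minimum, falls by 1.5 kcal/mol when enthalpy takes the place of electronic energy at B3LYP-D3(BJ)/def2-SVP in the gas phase. Harmonic free energy stands at a barrier of 43.4 kcal/mol at ωB97M-V/def2-TZVP//B3LYP-D3(BJ)/def2-SVP in the gas phase, in free energy (harmonic, 1 atm), above the reactant at its lowest located minimum. Treating the low modes after Grimme leaves a barrier of 42.8 kcal/mol at ωB97M-V/def2-TZVP//B3LYP-D3(BJ)/def2-SVP in the gas phase, in free energy (low modes after Grimme, 1 atm), above the reactant at its lowest located minimum.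

The standard state of a free energy for dissolved species fixes the concentration at which each species is counted, in place of a fixed pressure.

Counted that way, the harmonic free energy gives a barrier of 43.4 kcal/mol at ωB97M-V/def2-TZVP//B3LYP-D3(BJ)/def2-SVP in the gas phase, in free energy (harmonic, 1 M), above the reactant at its lowest located minimum. The low modes after Grimme, counted the same way, leave a barrier of 42.8 kcal/mol at ωB97M-V/def2-TZVP//B3LYP-D3(BJ)/def2-SVP in the gas phase, in free energy (low modes after Grimme, 1 M), above the reactant at its lowest located minimum. The barrier, counted from the reactant at its lowest located minimum, moves by 0.3 kcal/mol when free energy (harmonic, 1 M) takes the place of electronic energy at B3LYP-D3(BJ)/def2-SVP in the gas phase: the two values count as about the same.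

Now the level of theory. Level after level on the same structures (the saddle point and the minima on both sides, from B3LYP-D3(BJ)/def2-SVP), the barrier in electronic energy above the reactant at its lowest located minimum in the gas phase reads 37.6 kcal/mol at B3LYP-D3(BJ)/def2-SVP, 40.5 kcal/mol at PBE0-D3(BJ)/def2-SVP, 42.3 kcal/mol at ωB97X-D/6-311+G(d,p), 42.9 kcal/mol at ωB97X-D/def2-TZVP and 43.1 kcal/mol at ωB97M-V/def2-TZVP. We can write each gap on the board. Set against B3LYP-D3(BJ)/def2-SVP, PBE0-D3(BJ)/def2-SVP//B3LYP-D3(BJ)/def2-SVP raises the barrier, counted from the reactant at its lowest located minimum, by 2.9 kcal/mol; both barriers are in electronic energy in the gas phase. Next on the board, set against B3LYP-D3(BJ)/def2-SVP, ωB97X-D/6-311+G(d,p)//B3LYP-D3(BJ)/def2-SVP raises the barrier, counted from the reactant at its lowest located minimum, by 4.7 kcal/mol; both barriers are in electronic energy in the gas phase. Last, set against B3LYP-D3(BJ)/def2-SVP, ωB97X-D/def2-TZVP//B3LYP-D3(BJ)/def2-SVP raises the barrier, counted from the reactant at its lowest located minimum, by 5.3 kcal/mol; both barriers are in electronic energy in the gas phase.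

So where does the step lead? The path shows a -21.6 kcal/mol reaction energy at ωB97M-V/def2-TZVP//B3LYP-D3(BJ)/def2-SVP in the gas phase, in electronic energy, between the minima at the two ends of the path. The geometry's own level shows a -25.6 kcal/mol reaction energy at B3LYP-D3(BJ)/def2-SVP in the gas phase, in electronic energy, between the minima at the two ends of the path. We also have a -15.7 kcal/mol reaction energy at ωB97M-V/def2-TZVP//B3LYP-D3(BJ)/def2-SVP in the gas phase, in electronic energy, between the reactant and the product, each at its lowest located minimum. The blind forecast of -18.0 kcal/mol for the reaction energy in electronic energy between the reactant and the product, each at its lowest located minimum at ωB97M-V/def2-TZVP//B3LYP-D3(BJ)/def2-SVP in the gas phase turned out 2.3 kcal/mol too low.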